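`CC(C)/[CH:1]=[S+:8]/[O-:3].C[C:4](C(F)(F)F)=[CH2:2]`

Today we change one thing only, the group on C4, and you will see four choices tried there: trifluoromethyl, cyclopropyl, oxazol-2-yl and difluoromethyl. Everything else stays put. One partner, the same in all four cases, is `CC(C)/[CH:1]=[S+:8]/[O-:3]`: C1 carries an isopropyl group and a double bond to a positively charged S8, and S8 in turn carries O3 with its negative formal charge. The other partner is an alkene with a methylene end, C2, and a substituted end, C4. That substituted end holds a methyl group and the group that varies; for the trifluoromethyl member you can read it in `C=C(C)C(F)(F)F`.

What has to happen? Read the whole change in `CC(C)/[CH:1]=[S+:8]/[O-:3].C[C:4](C(F)(F)F)=[CH2:2]>>CC(C)[C@@H:1]1[S:8][O:3][CH2:2][C@@:4]1(C)C(F)(F)F`. Two bonds form, C1-C4 and O3-C2. C1-S8 drops to a single bond, and C4-C2 drops to a single bond as well. The product is a ring of five atoms, running C1, S8, O3, C2, C4 and back to C1. Count them and you meet every reacting atom: the two alkene carbons and the three atoms C1, S8 and O3 of the other partner.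

Where does the variation sit? Directly on a reacting atom: C4 is the carbon that takes the new bond to C1, and its neighbour C2 is the carbon that takes O3. Sort the groups as drawn and you get two pairs. Trifluoromethyl and difluoromethyl each join C4 through a carbon carrying fluorine, three fluorines in the one and two in the other. Cyclopropyl and oxazol-2-yl each join C4 through a ring atom: in the one a carbon of a three-membered ring of carbons, in the other the carbon between nitrogen and oxygen of a five-membered ring. You can compare the drawings `C=C(C)C1CC1`, `C=C(C)c1ncco1` and `C=C(C)C(F)F`.

Two questions lie open. How high is each barrier? And which other quantity changes from case to case along with it?

Start with the energy. Barriers are counted from the separated molecules; unless something else is named they are given in electronic energy, in the gas phase, at ωB97M-V/def2-TZVP//B3LYP-D3(BJ)/def2-SVP. The members are compared by their endo transition states, and the exo ones are left out. Endo and exo go by the alkene's methyl group here, and not by the group that is varied. Put the four side by side: in rising order of the barrier in electronic energy above the separated molecules at ωB97M-V/def2-TZVP//B3LYP-D3(BJ)/def2-SVP in the gas phase: the oxazol-2-yl member, 19.6 kcal/mol; the trifluoromethyl member, 20.8 kcal/mol; the difluoromethyl member, 22.0 kcal/mol; the cyclopropyl member, 23.5 kcal/mol. Across the series you are looking at a range of 3.9 kcal/mol between the lowest and the highest value of the barrier in electronic energy above the separated molecules at ωB97M-V/def2-TZVP//B3LYP-D3(BJ)/def2-SVP in the gas phase in the series.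

What about the overall energy change of each ring closure? The calculation assigns a reaction energy for the trifluoromethyl member of -32.3 kcal/mol in electronic energy between the separate, relaxed molecules of the two sides at ωB97M-V/def2-TZVP//B3LYP-D3(BJ)/def2-SVP in the gas phase. Beside it stands a reaction energy for the cyclopropyl member of -32.1 kcal/mol in electronic energy between the separate, relaxed molecules of the two sides at ωB97M-V/def2-TZVP//B3LYP-D3(BJ)/def2-SVP in the gas phase. Then comes a reaction energy for the oxazol-2-yl member of -31.6 kcal/mol in electronic energy between the separate, relaxed molecules of the two sides at ωB97M-V/def2-TZVP//B3LYP-D3(BJ)/def2-SVP in the gas phase. The remaining partner brings a reaction energy for the difluoromethyl member of -33.2 kcal/mol in electronic energy between the separate, relaxed molecules of the two sides at ωB97M-V/def2-TZVP//B3LYP-D3(BJ)/def2-SVP in the gas phase.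

Now look inside the saddle points. Charges are IAO charges and bond orders are Wiberg bond orders in the IAO basis, at B3LYP-D3(BJ)/def2-SVP. How far along the path do these structures stand? The transition state is early in all four members. Which of the two new bonds has come further? At the transition state of the cyclopropyl member, O3-C2 and C1-C4 are about equally far along. O3-C2 and C1-C4 are about equally far along at the transition state of the difluoromethyl member. For the remaining two you get percentages. C1-C4 has covered 35% of the way to its product bond order at the transition state of the trifluoromethyl member, and O3-C2 has covered 41% of the way to its product bond order. C1-C4 has covered 32% of the way to its product bond order at the transition state of the oxazol-2-yl member, and O3-C2 has covered 46% of the way to its product bond order.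

Turn from bond orders to distances, and take the bond from O3 to C2. In rising order of the length of O3-C2 at the transition state: the oxazol-2-yl member, 1.94 Å; the trifluoromethyl member, 2.00 Å, and the difluoromethyl member, 2.03 Å, about the same; the cyclopropyl member, 2.07 Å. Does that distance go along with the barrier? Among the four members, in every pair that differs in both, the lower barrier in electronic energy above the separated molecules at ωB97M-V/def2-TZVP//B3LYP-D3(BJ)/def2-SVP in the gas phase goes with the shorter O3-C2 distance at the transition state; in one further pair the barrier differs though that distance does not.

The other new bond is next. For the bond from C1 to C4, the optimised structures have a C1-C4 distance of 2.34 Å at the transition state of the trifluoromethyl member and a C1-C4 distance of 2.26 Å at the transition state of the cyclopropyl member. The remaining pair has a C1-C4 distance of 2.37 Å at the transition state of the oxazol-2-yl member and a C1-C4 distance of 2.32 Å at the transition state of the difluoromethyl member.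

One more quantity sits on the very atom that bears the group. In rising order of the charge on C4 at the transition state: the trifluoromethyl member, -0.10 e; the difluoromethyl member, -0.07 e, and the oxazol-2-yl member, -0.06 e, about the same; the cyclopropyl member, -0.01 e. Does the charge on C4 go along with the barrier? Among the four members, in four of the five pairs that differ in both, the lower barrier in electronic energy above the separated molecules at ωB97M-V/def2-TZVP//B3LYP-D3(BJ)/def2-SVP in the gas phase goes with the more negative charge on C4 at the transition state, in the other one with the less negative; in one further pair the barrier differs though that charge does not.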